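Student: What actually changes between the two sides of this step, atom by atom?

Tutor: Take the drawing as it stands: `C[C@H:2](c1ccco1)[C:5](=O)[CH:1]=[N+:6]=[N-:4]>>C[C@H:2](c1ccco1)[CH:1]=[C:5]=O.[N:6]#[N:4]`. The step drawn here, read from left to right, is a Wolff rearrangement. On the left stands one molecule, the diazo ketone `C[C@@H:2]([C:5](=O)[CH:1]=[N+:6]=[N-:4])c1ccco1`. C5 is its carbonyl carbon, and it carries the oxygen, C2 and C1. C2 bears a hydrogen, a methyl group and a furan ring, bound through the ring carbon next to the ring oxygen. C1 bears a hydrogen and the diazo group: N6 is the formally positive nitrogen bound to C1, and N4 is the formally negative end. On the right stand two molecules: the ketene `C[C@@H:2]([CH:1]=[C:5]=O)c1ccco1` and dinitrogen, `[N:6]#[N:4]`, made of N6 and N4. The new bond is C2-C1, as C2 with its three substituents passes from C5 to C1. C2-C5 is lost, and so is C1-N6. C5-C1, drawn single on the left, rises to a double bond. In the ketene, C1 carries a hydrogen and C2, while C5 has double bonds to C1 and to the oxygen. N6-N4, drawn double on the left, is a triple bond in dinitrogen, and both formal charges are gone.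

By reaction energy is meant the difference between the separate, relaxed molecules of the two sides; the energies are electronic, in the gas phase; one set of geometries, optimised at B3LYP-D3(BJ)/def2-SVP, serves both levels. The reaction energy of this step is -20.6 kcal/mol at B3LYP-D3(BJ)/def2-SVP, -32.7 kcal/mol at ωB97M-V/def2-TZVP; the shift is -12.1 kcal/mol. Within the class, over 110 counted steps, the shift has a median of -11.2 kcal/mol, eight of ten from -12.1 kcal/mol to -10.9 kcal/mol; among those counted, this step lies at the lower end of that span. With a further step of this class in hand, the estimate of the reaction energy at ωB97M-V/def2-TZVP is the value at B3LYP-D3(BJ)/def2-SVP less 11.2 kcal/mol; 0.9 kcal/mol is the margin, that span's farthest reach from its median; that margin is on the change of level alone. Applied to this step, the rule turns -20.6 kcal/mol into -31.8 kcal/mol (less 11.2 kcal/mol), where ωB97M-V/def2-TZVP gives -32.7 kcal/mol, a gap of 0.9 kcal/mol, inside the margin.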